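`C/[N+:5]([CH2-:8])=[CH:3]\C#N.CO/[CH:2]=[CH:4]/C`

Two new bonds have to be made, C3-C4 and C8-C2, and C4-C2 and C3-N5 each drop to a single bond, in this reaction: `C/[N+:5]([CH2-:8])=[CH:3]\C#N.CO/[CH:2]=[CH:4]/C>>CO[C@H:2]1[CH2:8][N:5](C)[C@H:3](C#N)[C@@H:4]1C`. The step drawn here, read from left to right, is a 1,3-dipolar cycloaddition of an azomethine ylide to an alkene.

One molecule, `[CH2-:8]/[N+:5](C)=[CH:3]/C#N`, is the ylide. Its nitrogen, N5, carries a methyl group and the formal positive charge. One carbon on that nitrogen is C8, a methylene end with two hydrogens and the formal negative charge. The other is C3, held to N5 by a double bond and bearing one hydrogen and a cyano group. As drawn, the methyl group on N5 and the cyano group on C3 stand on the same side of that double bond. The other molecule, `C/[CH:4]=[CH:2]/OC`, is the alkene. Its carbon C2 bears a methoxy group and one hydrogen, and its carbon C4 bears a methyl group and one hydrogen. The methoxy and methyl groups stand on opposite sides of the double bond. The pairing of the atoms is fixed by the labels: the carbon with the cyano group bonds to the carbon with the methyl group, and the methylene end bonds to the carbon with the methoxy group. The product, `CO[C@H:2]1[CH2:8][N:5](C)[C@H:3](C#N)[C@@H:4]1C`, has a new five-membered ring that holds one nitrogen and four carbons. The formal charges are gone, N5 is a neutral amine nitrogen with its methyl group, and the drawing gives C2, C3 and C4 each a defined configuration.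

On geometries from B3LYP-D3(BJ)/def2-SVP throughout: electronic energies in the gas phase, with barriers from the separated molecules. +3.1 kcal/mol: by so much this step's barrier moves from B3LYP-D3(BJ)/def2-SVP, 3.5 kcal/mol, to ωB97M-V/def2-TZVP, 6.6 kcal/mol. In its class, 61 steps computed alike, the same change comes to +3.5 kcal/mol in the median and to between +2.9 kcal/mol and +4.7 kcal/mol in eight of ten: this step lies inside that span. Add the class's median to a barrier at B3LYP-D3(BJ)/def2-SVP: in eight of ten or more of these steps the sum lay within 1.2 kcal/mol of the barrier at ωB97M-V/def2-TZVP; on a next step of the class allow for as much. On this step itself 3.5 kcal/mol with the median added gives 7.0 kcal/mol, 0.4 kcal/mol from the 6.6 kcal/mol at ωB97M-V/def2-TZVP: within that allowance; taken as it is, the barrier at B3LYP-D3(BJ)/def2-SVP misses that at ωB97M-V/def2-TZVP by 3.1 kcal/mol; this step is one of the 61 steps counted.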